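In the reaction `C[C:3](/[CH:4]=[C:1](/c1ccc(Br)cc1)[CH:8]=[CH2:2])=[C:7]=O>>C[C:3]1=[CH:4][C:1](c2ccc(Br)cc2)=[CH:8][CH2:2][C:7]1=O`, a methyl group sits on C3, and a phenyl ring with bromine para to its point of attachment sits on C1. The step drawn here, read from left to right, is a six-electron ring closure of a dienylketene to a cyclohexa-2,4-dienone. The reactant holds six chain carbons in the sequence C7, C3, C4, C1, C8, C2, with double and single bonds alternating along them from C7 to C2. At one end stands the ketene unit: C7 is doubly bonded to oxygen and to C3, and it bears no hydrogen. C3 carries the methyl group and likewise bears no hydrogen. C4 bears one hydrogen and lies between C3 and C1. C1 holds the bromophenyl group and no hydrogen. C8 bears one hydrogen, and C2 is a methylene end with two hydrogens. C7 and C2 share no bond in the reactant. In this step, C7-C2 forms. No bond breaks as drawn, and each remaining change is one of order. C7-C3 drops to a single bond, C4-C1 drops to a single bond, and C8-C2 drops to a single bond. C3-C4 rises to a double bond, and C1-C8 rises to a double bond. The carbon-oxygen bond at C7 stays double as drawn. The product holds a new six-membered carbon ring, in which C7 is a ketone carbon bonded to C3 and C2, and C2 is a ring methylene; the methyl group remains on C3 and the bromophenyl group on C1. Electronic energies in the gas phase, barriers from the minimum at the reactant end of the path; both levels on geometries from B3LYP-D3(BJ)/def2-SVP. +3.6 kcal/mol: by so much this step's barrier moves from B3LYP-D3(BJ)/def2-SVP, 6.4 kcal/mol, to ωB97M-V/def2-TZVP, 10.0 kcal/mol. In its class, 44 steps computed alike, the same change comes to +3.8 kcal/mol in the median and to between +3.3 kcal/mol and +3.9 kcal/mol in eight of ten: this step lies inside that span. What to allow for on a next step of this class computed alike: 0.5 kcal/mol around the barrier at B3LYP-D3(BJ)/def2-SVP with the class's median added, as in eight of ten or more of these steps. On this step itself 6.4 kcal/mol with the median added gives 10.2 kcal/mol, 0.2 kcal/mol from the 10.0 kcal/mol at ωB97M-V/def2-TZVP: within that allowance.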